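At the reactant end of the path stands `C/[C:9](=[CH:8]\N)[C@H:2](C)[OH:5]`, with every bond still as drawn. The hydroxyl oxygen O5 is bonded to C2, a carbon that also carries a methyl group and a hydrogen. C2 is joined by a single bond to C9. C9 bears a methyl group of its own and is doubly bonded to C8, the carbon that holds the amino group.

The product is `C/[C:9]([C@@H:8](N)[OH:5])=[CH:2]\C`. Here O5 is attached to C8, beside the amino group, and the double bond lies between C9 and C2. The hydroxyl group keeps its hydrogen throughout and moves as a whole from one end of the three-carbon chain to the other.

Reading the two drawings against each other gives the list of changes. C8-O5 forms. C2-O5 breaks. C9-C8 drops to a single bond, and C2-C9 rises to a double bond. The whole reaction is `C/[C:9](=[CH:8]\N)[C@H:2](C)[OH:5]>>C/[C:9]([C@@H:8](N)[OH:5])=[CH:2]\C`. At the transition state the reacting atoms O5, C2, C9 and C8 form a ring of four atoms.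

Three things are open. Where on the path does the transition state lie? How high is it? And do the two bonds to oxygen change at one pace, or does one of them go ahead of the other?

Two conventions are needed to follow the path. For the energies, what follows is electronic energy at B3LYP-D3(BJ)/def2-SVP in the gas phase wherever nothing else is named, with each barrier counted from the minimum at the reactant end of the path. For the bonds, by bond order is meant the Wiberg bond order in the IAO basis, by charge the IAO charge.

The place to look at the start of the stretch is the oxygen and its two carbon neighbours, the one it holds and the one it is bound for. In the calculation, 2% into the stretch of the path in which the bonds change, the electronic energy at B3LYP-D3(BJ)/def2-SVP in the gas phase stands at 22.8 kcal/mol above the minimum at the reactant end of the path; C8-O5 is 2.48 Å long (bond order 0.04), C2-O5 is 1.59 Å long (0.86).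

Next comes the top of the profile, and the same two distances from O5 are the thing to watch there. Where does it lie? By the computed path, the transition state comes at 46% of the stretch of the path in which the bonds change. At that place the oxygen stands between its two carbons: 46% into the stretch of the path in which the bonds change, the electronic energy at B3LYP-D3(BJ)/def2-SVP in the gas phase stands at 57.0 kcal/mol above the minimum at the reactant end of the path; C8-O5 is 2.26 Å long (bond order 0.28), C2-O5 is 2.22 Å long (0.32).

How high is the climb, then? The saddle point stands for a 57.0 kcal/mol barrier in electronic energy above the minimum at the reactant end of the path at B3LYP-D3(BJ)/def2-SVP in the gas phase. A single-point energy on the same geometries yields a 55.8 kcal/mol barrier in electronic energy above the minimum at the reactant end of the path at ωB97M-V/def2-TZVP//B3LYP-D3(BJ)/def2-SVP in the gas phase.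

There remains the question of the sequence of the two bonds to oxygen. Each bond can be followed to the middle of its own change. For the bond that is given up, C2-O5 reaches half of its change at 34% of the stretch of the path in which the bonds change. For the bond that is made, C8-O5 reaches half of its change at 62% of that stretch. As for the sequence, along the path C8-O5 lags behind C2-O5.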